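`[H]/N=[CH:2]/[CH2:3]/[N:4]=[N:7]/C`

As someone who makes molecules, I read the drawing before any number. The chain starts at C2, the carbon of an imine that has one hydrogen on its nitrogen. C3 is a methylene group between C2 and N4. N4 is double-bonded to N7, and N7 bears a methyl group. The reaction as drawn is `[H]/N=[CH:2]/[CH2:3]/[N:4]=[N:7]/C>>[H]/N=[CH:2]/[N:7](C)[N:4]=[CH2:3]`.

Reading across the arrow, the imine carbon has changed its partner. C3-C2 breaks and C2-N7 forms. C3-N4 rises to a double bond, and N4-N7 drops to a single bond. One bond forms, one breaks, and two others change their order. In the product, N7 carries three groups: the methyl group, C2 and N4. C3 has become a methylene end on N4, and the imine at C2 has survived the move intact. The atoms C3, N4 and N7 lie in a row, so the imine carbon travels from one end of that row to the other. At the saddle point, the reacting atoms C2, C3, N4 and N7 form a ring of four atoms.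

What I want to know is plain. How high is the barrier to this shift? How far does that number differ from one level to another? And what happens to the reaction energy at each level?

The saddle point and the minima on both sides were optimised at B3LYP-D3(BJ)/def2-SVP, and each of the other levels is a single point on those structures. The level is B3LYP-D3(BJ)/def2-SVP in the gas phase and the energies are given in electronic energy, unless something else is named; a barrier is counted from the minimum at the reactant end of the path. For the shift itself, the calculation gives a 53.8 kcal/mol barrier in electronic energy above the minimum at the reactant end of the path at B3LYP-D3(BJ)/def2-SVP in the gas phase. The balance of the whole step is a reaction energy of -10.4 kcal/mol in electronic energy between the minima at the two ends of the path at B3LYP-D3(BJ)/def2-SVP in the gas phase.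

Next comes the same method stripped of its dispersion term, with a 54.6 kcal/mol barrier in electronic energy above the minimum at the reactant end of the path at B3LYP/def2-SVP//B3LYP-D3(BJ)/def2-SVP in the gas phase. For the whole step, this comes to a reaction energy of -9.5 kcal/mol in electronic energy between the minima at the two ends of the path at B3LYP/def2-SVP//B3LYP-D3(BJ)/def2-SVP in the gas phase. At B3LYP-D3(BJ)/def2-SVP, in electronic energy, the D3(BJ) dispersion term moves the barrier, counted from the minimum at the reactant end of the path, by 0.7 kcal/mol, which counts as about the same.

The remaining two levels differ from those two in both functional and basis set. For the first of them, the shift costs a 55.9 kcal/mol barrier in electronic energy above the minimum at the reactant end of the path at M06-2X/def2-TZVP//B3LYP-D3(BJ)/def2-SVP in the gas phase. The whole step comes to a reaction energy of -6.7 kcal/mol in electronic energy between the minima at the two ends of the path at M06-2X/def2-TZVP//B3LYP-D3(BJ)/def2-SVP in the gas phase. Going from B3LYP-D3(BJ)/def2-SVP to M06-2X/def2-TZVP//B3LYP-D3(BJ)/def2-SVP, in electronic energy in the gas phase, raises the barrier, counted from the minimum at the reactant end of the path, by 2.1 kcal/mol.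

One level remains to be read. Here the shift costs a 56.3 kcal/mol barrier in electronic energy above the minimum at the reactant end of the path at ωB97M-V/def2-TZVP//B3LYP-D3(BJ)/def2-SVP in the gas phase. For the whole step, the calculation has a reaction energy of -4.4 kcal/mol in electronic energy between the minima at the two ends of the path at ωB97M-V/def2-TZVP//B3LYP-D3(BJ)/def2-SVP in the gas phase. Going from B3LYP-D3(BJ)/def2-SVP to ωB97M-V/def2-TZVP//B3LYP-D3(BJ)/def2-SVP, in electronic energy in the gas phase, raises the barrier, counted from the minimum at the reactant end of the path, by 2.5 kcal/mol.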